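`[H]/N=[C:4](/C)[CH2:5][CH:3](N)[CH:9]=O`

Let us begin with what the drawing gives us. C3 carries an amino group and the aldehyde carbon C9. Next to it sits C5, a methylene that links C3 to the imine carbon C4, and C4 also bears a methyl group. The full step goes on the board as `[H]/N=[C:4](/C)[CH2:5][CH:3](N)[CH:9]=O>>[H]/N=[C:4](/C)[CH:3](N)[CH2:5][CH:9]=O`. Reading across, we see that C3-C9 breaks and C5-C4 breaks, while C3-C4 forms and C5-C9 forms. So two bonds break, two bonds form, and C3 and C5 stay joined to each other. C4 and C9 trade places across that link, and the reacting atoms form a ring of four atoms at the transition state.

What should such an exchange cost? The forecaster reasoned that a double migration would be costly, because C4 and C9 would have to bridge C3 and C5 with partial bonds to both. It reasoned that bond cleavage should run ahead of bond formation. It expected C5-C4 to loosen before C5-C9 would close, since stretching C5-C4 should make C5 a better partner for the incoming C9. The path should then run in two stages, with the old bonds loosening in the first and the new ones closing in the second. The bridged geometry should resemble neither end, so the forecaster concluded that the transition state would be central.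

Now we walk the path from the reactant end. Barriers are counted from the minimum at the reactant end of the path; unless something else is named they are given in electronic energy, in the gas phase, at B3LYP-D3(BJ)/def2-SVP. As for the bonds, by bond order is meant the Wiberg bond order in the IAO basis.

Where does the transition state lie? The transition state lies at 67% of the stretch of the path in which the bonds change. Our eyes go to C3 and C5, where the four bonds meet: 67% into the stretch of the path in which the bonds change, the electronic energy at B3LYP-D3(BJ)/def2-SVP in the gas phase stands at 94.9 kcal/mol above the minimum at the reactant end of the path; C3-C4 is 1.91 Å long (bond order 0.46), C5-C9 is 1.51 Å long (0.93), C3-C9 is 1.70 Å long (0.64), C5-C4 is 1.92 Å long (0.46). C5-C9 is further along than C5-C4 at the transition state, and C5-C4 is further along than C3-C9 at the transition state. Taking the four bonds as a set, the blind forecast that the transition state would be central holds: the four forming and breaking bonds have made 57% of their change in bond order at the transition state, on average: by that measure (under 40% early, over 60% late) it is central; where it lies on the way, in per cent of the stretch, is another measure.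

Now the height of the climb. The climb comes out as a barrier in electronic energy above the minimum at the reactant end of the path at ωB97M-V/def2-TZVP//B3LYP-D3(BJ)/def2-SVP in the gas phase that comes to 97.0 kcal/mol. Beside it stands a barrier in electronic energy above the minimum at the reactant end of the path at B3LYP-D3(BJ)/def2-SVP in the gas phase that comes to 94.9 kcal/mol. The blind forecast of 52.0 kcal/mol for the barrier in electronic energy above the minimum at the reactant end of the path at B3LYP-D3(BJ)/def2-SVP in the gas phase came out 42.9 kcal/mol too low.

Do the two bonds at C5 change together or one after the other? The blind forecast that C5-C4 would change before C5-C9 along the path does not hold: along the path C5-C9 changes before C5-C4. For this pair, C5-C9 reaches half of its change at 12% of the stretch of the path in which the bonds change, and C5-C4 reaches half of its change at 65% of that stretch. And C3-C9? C3-C9 reaches half of its change at 76% of that stretch, and along the path C3-C9 lags behind C5-C9. What of the shape of the path as a whole? The blind forecast that the path would run in two stages does not hold: along the path the bonds change in one stage.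

Next we stop at C3-C9 and C5-C4: 99% into the stretch of the path in which the bonds change, the electronic energy at B3LYP-D3(BJ)/def2-SVP in the gas phase stands at 53.3 kcal/mol above the minimum at the reactant end of the path; C3-C4 is 1.57 Å long (bond order 0.92), C5-C9 is 1.43 Å long (1.08), C3-C9 is 2.01 Å long (0.18), C5-C4 is 2.10 Å long (0.11). At 99% of that stretch the path is not yet at its end: the energy there lies 54.0 kcal/mol above the minimum at the product end of the path. The calculation finds a -0.7 kcal/mol reaction energy in electronic energy between the minima at the two ends of the path at B3LYP-D3(BJ)/def2-SVP in the gas phase.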